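The forecaster thought at once of a ring of six atoms. In `N[C:5](=[CH2:7])[CH2:9][NH:6][CH3:1]` the hydrogen H1 sits on the methyl carbon C1, which is bonded to N6; N6 is bonded to C9, C9 to C5, and C5 carries a double bond to the methylene carbon C7 as well as an amino group. The products are `[NH:6]=[CH2:1]` and `N[C:5]([CH3:7])=[CH2:9]`. To get there, C7-H1 forms, H1-C1 breaks and C9-N6 breaks. The atoms H1, C1, N6, C9, C5 and C7 close the ring through which this happens.

How high would the barrier be? The forecaster reasoned that the amino group on C5 pushes electron density toward C7 and that C7 would therefore take up the hydrogen willingly. It reasoned further that the lone pair of N6 would support the new double bond to C1 and would steady the positive character expected on C1 as the hydrogen leaves. The negative character left on C9 was expected to be taken up by the new double bond between C5 and C9. Both effects should ease the climb, the forecaster argued, yet it held that two sigma bonds would still have to give way in a single event and that the step would stay thermally demanding.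

What would the saddle point look like? The forecaster pictured the hydrogen about midway between C1 and C7, with a stretched bond to C1. The bond between C9 and N6 was expected to be stretched beyond an ordinary single bond but still short of being severed. The forecaster judged that the bonding changes would be about halfway through and that the transition state would be central.

Now the geometry from the calculation. The reactant end of the path has an H1-C1 distance of 1.11 Å at the reactant end of the path and a C9-N6 distance of 1.45 Å. The calculation gives for the saddle point C7-H1 at 1.24 Å and H1-C1 at 1.64 Å and C9-N6 at 1.76 Å at the transition state. As for the two contacts of the migrating hydrogen, H1-C1 at the transition state, 1.64 Å, is longer than C7-H1, 1.24 Å.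

How far has each bond changed there? A word on the measures comes beforehand: the bond orders are of Wiberg's kind, in the IAO basis and the charges are IAO charges, at B3LYP-D3(BJ)/def2-SVP. By these measures C7-H1 stands at 69% of its change in bond order at the transition state, and H1-C1 stands at 70% of its change in bond order. For the bond to nitrogen, C9-N6 stands at 38% of its change in bond order. The calculation also finds that on average the three forming and breaking bonds stand at 59% of their change in bond order, and it assigns a synchronicity of 0.82 at the transition state. On the course of the reaction, the path runs in one stage.

Does the hydrogen carry charge as it moves? The calculation gives a charge of 0.09 e on H1 at the reactant end of the path and a charge of 0.12 e on H1 at the transition state. The carbon it leaves has a charge of -0.27 e on C1 at the reactant end of the path and a charge of -0.29 e on C1 at the transition state.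

Then the energy. On conventions, energies are given in electronic energy at ωB97M-V/def2-TZVP//B3LYP-D3(BJ)/def2-SVP in the gas phase, unless something else is named, and a barrier is counted from the minimum at the reactant end of the path. The calculation finds that the same saddle point gives a barrier in electronic energy above the minimum at the reactant end of the path in the gas phase of 49.7 kcal/mol at B3LYP-D3(BJ)/def2-SVP, 56.4 kcal/mol at M06-2X/def2-TZVP and 57.1 kcal/mol at ωB97M-V/def2-TZVP. For the whole step it gives a reaction energy of 11.3 kcal/mol in electronic energy between the minima at the two ends of the path at ωB97M-V/def2-TZVP//B3LYP-D3(BJ)/def2-SVP in the gas phase.

The verdicts can be taken one at a time. On the height of the climb, the blind forecast of 38.0 kcal/mol for the barrier in electronic energy above the minimum at the reactant end of the path at ωB97M-V/def2-TZVP//B3LYP-D3(BJ)/def2-SVP in the gas phase came out 19.1 kcal/mol too low. On the bond from which the hydrogen departs, the blind forecast of 1.35 Å for H1-C1 at the transition state came out 0.29 Å too short. On the bond between carbon and nitrogen, the forecast of 2.05 Å for C9-N6 came out 0.29 Å too long. On the place of the saddle point along the path, the blind forecast that the transition state would be central holds: the saddle point is central.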